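The drawn reactants fix which atoms can meet. In `Cc1ccc(/[CH:8]=[S+:2]/[O-:1])cc1` the chain C8, S2, O1 has a methyl-bearing benzene ring and one hydrogen on C8, a formal positive charge on S2 and a formal negative charge on O1. In `FC(F)(F)[C:7]#[CH:6]` the triple bond joins C6, which bears a hydrogen, to C7, which bears the trifluoromethyl group. The ends of the chain are C8 and O1, the ends of the triple bond are C6 and C7, and they can be paired in two ways.

The first pairing is drawn as `Cc1ccc(/[CH:8]=[S+:2]/[O-:1])cc1.FC(F)(F)[C:7]#[CH:6]>>Cc1ccc([C@@H:8]2[S:2][O:1][C:7](C(F)(F)F)=[CH:6]2)cc1`. Here C8-C6 forms and O1-C7 forms. The product `Cc1ccc([C@H]2C=C(C(F)(F)F)OS2)cc1` has the trifluoromethyl group on the ring carbon attached to oxygen, and this path goes by the name substituted carbon at oxygen. The second pairing is `Cc1ccc(/[CH:8]=[S+:2]/[O-:1])cc1.FC(F)(F)[C:7]#[CH:6]>>Cc1ccc([C@H:8]2[S:2][O:1][CH:6]=[C:7]2C(F)(F)F)cc1`. Here C8-C7 forms and O1-C6 forms. The product `Cc1ccc([C@H:8]2[S:2][O:1][CH:6]=[C:7]2C(F)(F)F)cc1` has the trifluoromethyl group on the ring carbon attached to C8, and this path goes by the name substituted carbon at carbon. On both paths C8-S2 drops to a single bond and C6-C7 drops to a double bond, and each drawn product holds a five-membered ring of C8, S2, O1, C6 and C7.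

The forecaster reasoned that C6 would be the accessible, electron-poor end of the alkyne. It reasoned that the trifluoromethyl group would shield C7. The forecaster argued that bonding C8 to C7 would set the aryl-bearing carbon directly against the trifluoromethyl group, and that this pairing would also mismatch the two termini electronically, though that second premise is probably mistaken, since the pairing joins the electron-rich O1 to the electron-poor C6. It judged that the contact of two substituted carbons would be the main penalty and that the supposed electronic mismatch would add to it. The forecaster expected that the substituted carbon at oxygen path would have the lower barrier, and it guessed a figure for the gap.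

Unless something else is named, an energy here is an electronic energy at ωB97M-V/def2-TZVP on geometries from B3LYP-D3(BJ)/def2-SVP in the gas phase, and a barrier is counted from the separated molecules. The blind forecast that the substituted carbon at oxygen path would have the lower barrier does not hold: the barrier in electronic energy above the separated molecules at ωB97M-V/def2-TZVP//B3LYP-D3(BJ)/def2-SVP in the gas phase on the substituted carbon at oxygen path, 16.8 kcal/mol, is higher than that on the substituted carbon at carbon path, 14.3 kcal/mol. As for the size of the separation, the blind forecast of 3.0 kcal/mol for the gap by which the substituted carbon at oxygen path would lie below the other, both barriers taken in electronic energy above the separated molecules at ωB97M-V/def2-TZVP//B3LYP-D3(BJ)/def2-SVP in the gas phase, came out 5.5 kcal/mol too large.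

To follow the bonds themselves one turns to the transition states. On each path the reacting atoms form a ring of five atoms there. By bond order is meant the Wiberg bond order in the IAO basis, by charge the IAO charge, at B3LYP-D3(BJ)/def2-SVP. On the route that joins C8 to C6, the saddle point shows lengths of 2.25 Å for C8-C6 and 2.08 Å for O1-C7 at the transition state of the substituted carbon at oxygen path. The alkyne carbons in that structure appear as C6 with a charge of -0.21 e and C7 with a charge of -0.02 e. On the route that joins C8 to C7, the optimised structure has lengths of 2.36 Å for C8-C7 and 2.01 Å for O1-C6 at the transition state of the substituted carbon at carbon path. Its alkyne carbons appear as C7 with a charge of -0.17 e and C6 with a charge of -0.06 e. O1-C6 and C8-C7 are about equally far along at the transition state of the substituted carbon at carbon path. For the place of these saddle points along their paths, the transition state is early in both paths.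

Set side by side, the barrier in electronic energy above the separated molecules at ωB97M-V/def2-TZVP//B3LYP-D3(BJ)/def2-SVP in the gas phase of the substituted carbon at carbon path lies 2.5 kcal/mol below that of the substituted carbon at oxygen path. The substituted carbon at carbon path is favoured over the substituted carbon at oxygen path, of the paths computed.

For the ends of the chain, the two paths are about the same in the charge on C8 and the charge on O1, all at the transition state. At the end of each path stand the drawn products, and the reaction energy in electronic energy between the separate, relaxed molecules of the two sides at ωB97M-V/def2-TZVP//B3LYP-D3(BJ)/def2-SVP in the gas phase on the substituted carbon at carbon path, -59.1 kcal/mol, is lower than that on the substituted carbon at oxygen path, -55.8 kcal/mol. A further pair of barriers completes the comparison: the barrier in electronic energy above the separated molecules at B3LYP-D3(BJ)/def2-SVP in the gas phase on the substituted carbon at carbon path, 4.3 kcal/mol, is lower than that on the substituted carbon at oxygen path, 8.0 kcal/mol.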